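`C[C:6]#[N+:1][O-:9].CO/[CH:8]=[CH:4]\C`

Two bonds have to be made, C6-C4 and O9-C8; nothing else joins the two molecules. Everything beyond that has to be shown, so let us begin with what the drawings alone allow.

The reactants are `C[C:6]#[N+:1][O-:9]` and `CO/[CH:8]=[CH:4]\C`. In the one, C6 carries a methyl group and a triple bond to N1, and N1 is bonded to O9; the formal charges are plus on N1 and minus on O9. In the other, C8 bears the methoxy group, C4 a methyl group, and a double bond lies between them. The product is `CO[C@@H:8]1[O:9][N:1]=[C:6](C)[C@@H:4]1C`, a ring of five atoms. Within that ring C6-N1 drops to a double bond and C4-C8 drops to a single bond. At the transition state the reacting atoms form a ring of five as well.

What remains open? Where along the path does the transition state lie? How long are the two new bonds there? Do they change together or one after the other? And how high is the barrier?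

A bond order means nothing until its definition is fixed: bond orders are Wiberg bond orders in the IAO basis and charges are IAO charges. An energy means nothing until its zero is fixed: barriers are counted from the complex of the two partners; unless something else is named they are given in electronic energy, in the gas phase, at B3LYP-D3(BJ)/def2-SVP.

Now to the top of the path, where the two distances between the partners are the things to look at. 25% into the stretch of the path in which the bonds change, the electronic energy at B3LYP-D3(BJ)/def2-SVP in the gas phase stands at 15.4 kcal/mol above the complex of the two partners; C6-C4 is 2.21 Å long (bond order 0.29), O9-C8 is 2.49 Å long (0.16). Is that point really the saddle? According to the calculation, the transition state comes at 25% of the stretch of the path in which the bonds change. How is such a position to be judged? By the computed bond orders: judged by how far the bond changes have come, the transition state is early.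

The height of this point is a barrier of 15.4 kcal/mol in electronic energy above the complex of the two partners at B3LYP-D3(BJ)/def2-SVP in the gas phase. A sceptic asks whether a second method on the same geometry returns the same figure; it returns a barrier of 18.7 kcal/mol in electronic energy above the complex of the two partners at ωB97M-V/def2-TZVP//B3LYP-D3(BJ)/def2-SVP in the gas phase.

Next the question of sequence, which a single point cannot settle. What has to be known is where on the path each new bond passes the middle of its own change. For the carbon-carbon bond, C6-C4 reaches half of its change at 37% of the stretch of the path in which the bonds change. For the bond from oxygen, O9-C8 reaches half of its change at 59% of that stretch. As a statement on the whole path, along the path C6-C4 changes before O9-C8. Does an intermediate stand anywhere between the two events? On that matter, the path has a single stage.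

Last, the product end. The things to check there are the same two distances, their bond orders, and the energy against the starting complex. 99% into the stretch of the path in which the bonds change, the electronic energy at B3LYP-D3(BJ)/def2-SVP in the gas phase stands at 33.5 kcal/mol below the complex of the two partners; C6-C4 is 1.53 Å long (bond order 0.97), O9-C8 is 1.58 Å long (0.83).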